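Let us start with what the forecaster had in front of it: the two structures, the bonds that change, the level, the medium and the question. It saw no energy, no length and no bond order from the calculation. So we put on the board just what it could see. We draw the reaction as `[H]/N=[CH:2]/C.O/[N:6]=[CH:8]/O>>[H]/N=[C:2](/C)[N:6](O)[CH2:8]O`. Partner A is `[H]/N=[CH:2]/C`, which bears C2 and H2, and partner B is `O/[CH:8]=[N:6]/O`, which bears N6 and C8.

We read the drawing atom by atom. In partner A, C2 carries the methyl group and H2, and it is doubly bonded to a nitrogen that bears one hydrogen. In partner B, C8 is doubly bonded to N6, and each of these two atoms carries a hydroxyl group. In the product, the former H2 sits on C8 and C2 is bonded to N6, while C2 keeps its double bond to the other nitrogen. So C2-H2 breaks, H2-C8 and C2-N6 form, and C8-N6 drops to a single bond. The reacting atoms C2, H2, C8 and N6 make up a ring of four atoms.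

Now we follow the forecaster's reasoning. The forecaster judged the step a four-centre transfer of hydrogen, and it expected that transfer to be costly. It reasoned that a hydrogen on a doubly bonded carbon would be neither acidic nor hydridic to any useful degree. It thought the C2-H2 bond would have to give up nearly its full strength before the new bonds paid back. It also expected the small ring to force poor overlap between the orbitals of the forming bonds. The forecaster thought the two hydroxyl groups would mildly polarise partner B and that the methyl group would ease the loss of H2; it expected these effects to lower the barrier only modestly. With that, the forecaster guessed a figure for the barrier above the complex.

The forecaster then turned to the geometry. It expected the hydrogen transfer and the heavy-atom bond formation to run roughly in synchrony. It expected C2-H2 to be stretched and partly broken, and it expected C2-N6 to stand short of full bonding. The forecaster pictured the forming and breaking bonds at comparable stages and concluded that the transition state would be central.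

Let us turn to the calculation. The level is ωB97M-V/def2-TZVP//B3LYP-D3(BJ)/def2-SVP in the gas phase and the energies are given in electronic energy, unless something else is named; a barrier is counted from the complex of the two partners. The calculation finds that the path runs in one stage, and the saddle point carries a single imaginary frequency of 1431i cm-1. For the step as a whole, we have a reaction energy in electronic energy between the minima at the two ends of the path at ωB97M-V/def2-TZVP//B3LYP-D3(BJ)/def2-SVP in the gas phase that comes to -1.4 kcal/mol. The climb itself comes out as a barrier of 87.2 kcal/mol in electronic energy above the complex of the two partners at ωB97M-V/def2-TZVP//B3LYP-D3(BJ)/def2-SVP in the gas phase. The blind forecast of 45.0 kcal/mol for the barrier in electronic energy above the complex of the two partners at ωB97M-V/def2-TZVP//B3LYP-D3(BJ)/def2-SVP in the gas phase lies 42.2 kcal/mol under the calculated value.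

We go to the board's geometry next, beginning at the carbon that gives up its hydrogen. The path starts with C2-H2 measuring 1.11 Å at the reactant end of the path, and the saddle point has C2-H2 measuring 1.44 Å at the transition state. The forecast of 1.35 Å for C2-H2 is 0.09 Å shorter than the calculated value and counts as a hit.

Now the new bond between the two heavy atoms. We find C2-N6 measuring 2.07 Å, against C2-N6 measuring 1.42 Å at the product end of the path. The blind forecast of 1.90 Å for C2-N6 at the transition state is 0.17 Å shorter than the calculated value.

On the receiving side of the hydrogen, the optimised structure has H2-C8 measuring 1.32 Å, and the path ends with H2-C8 measuring 1.11 Å at the product end of the path.

Let us watch the imaginary mode. Of the stretching of the three forming and breaking bonds in the imaginary mode, C2-H2 makes up 58%. Of the stretching of the three forming and breaking bonds in the imaginary mode, C2-N6 makes up 2%.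

Next we want charges and bond orders. Charges are IAO charges and bond orders are Wiberg bond orders in the IAO basis, at B3LYP-D3(BJ)/def2-SVP. Between the partners, partner A has given up 0.23 e of charge at the transition state, and partner B has taken up 0.23 e of charge at the transition state. On the carbon that receives the new nitrogen, we compare a charge of 0.09 e on C2 at the reactant end of the path with a charge of 0.26 e on C2 at the transition state. On that nitrogen, we compare a charge of -0.23 e on N6 at the reactant end of the path with a charge of -0.35 e on N6 at the transition state.

The saddle point carries H2-C8 with a bond order of 0.49, C2-N6 with a bond order of 0.32 and C2-H2 with a bond order of 0.33. The old double bond of partner B stands at C8-N6 with a bond order of 1.16.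

How far has each bond come on its way? C2-H2 has covered 64% of the way to its product bond order, and H2-C8 has covered 53% of the way to its product bond order. C2-N6 has covered 30% of the way to its product bond order. At the transition state, C2-N6 is less advanced than C2-H2, and H2-C8 is further along than C2-N6 at the transition state. So the step is less synchronous than the forecaster expected, with the hydrogen transfer ahead of the heavy-atom bond formation.

That leaves the look of the transition state as a whole. On average the three forming and breaking bonds stand at 49% of their change in bond order at the transition state. The blind forecast that the transition state would be central holds: the transition state is central.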